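Bonds to make and break in `C/[N:2]=[C:3](\C)[CH-:7][N+:1]#[C:5]C1OCCO1>>C[n:2]1[c:3](C)[cH:7][n:1][c:5]1C1OCCO1`: C5-N2 is the one to make, and C7-C3, C5-N1 and C3-N2 stay in place with a new bond order. As drawn, from left to right, this step is a ring closure of a C-imidoyl nitrile ylide to an imidazole.

Reading the reactant for my notes: it is an open chain, with N2, C3, C7, N1 and C5 in that order. N2 carries a methyl group and is double-bonded to C3. C3 carries another methyl group and a single bond to C7. C7 bears one hydrogen and the formal negative charge. N1 bears the formal positive charge and has no substituent of its own; it is single-bonded to C7 and triple-bonded to C5. C5 stands at the far end of the chain and carries a dioxolane ring, joined through the ring carbon between the two oxygens. That ring is five-membered, and none of its bonds is among those that change. The two formal charges cancel, and the molecule is neutral overall.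

The chain ends are N2 and C5. C5-N2 forms, so a five-membered ring closes through N2, C3, C7, N1 and C5. C3-N2 drops to a single bond. C7-C3 rises to a double bond. C5-N1, a triple bond in the reactant, becomes a ring bond. No bond breaks, and no atom leaves. New in the product is the imidazole ring: N2 now bears bonds to C3, C5 and its methyl group, N1 bears its two ring bonds, and neither formal charge remains.

On geometries from B3LYP-D3(BJ)/def2-SVP throughout: electronic energies in the gas phase, with barriers from the reactant at its lowest located minimum. This step's barrier reads 4.2 kcal/mol at B3LYP-D3(BJ)/def2-SVP and 2.9 kcal/mol at ωB97M-V/def2-TZVP, a move by -1.3 kcal/mol. For that change the class's median is -0.5 kcal/mol over 42 steps computed alike; eight of ten lie between -0.9 kcal/mol and +1.0 kcal/mol; this step lies under the lower end of that span. The class's median move, -0.5 kcal/mol, is small: what counts on a next step of this class computed alike is the allowance: the barrier at B3LYP-D3(BJ)/def2-SVP with the median added came within 1.5 kcal/mol of the barrier at ωB97M-V/def2-TZVP in eight of ten or more of these steps. For this step the sum is 3.7 kcal/mol and the barrier at ωB97M-V/def2-TZVP 2.9 kcal/mol: 0.8 kcal/mol apart, within the allowance; the allowance is the longer of the span's two sides, so a step beyond the span's nearer end can still lie within the allowance; with nothing added the two barriers lie 1.3 kcal/mol apart; this step is itself among the 42 steps counted.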